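In `C1CC([C@H:2]2[c:3]3[cH:11][cH:6][cH:10][cH:5][c:4]3[CH2:7]2)C1>>C1CC(/[CH:2]=[c:3]2\[cH:11][cH:6][cH:10][cH:5][c:4]2=[CH2:7])C1`, the one bond that has to be broken is C7-C2, and no bond has to be made between atoms that are not already joined.

The step drawn here, read from left to right, is an electrocyclic ring opening of a cyclobutene.

The reactant has a benzene ring of six carbons, C3, C11, C6, C10, C5 and C4, which shares its C3-C4 edge with a four-membered ring made up of C2, C3, C4 and C7. C7 is a methylene carbon with two hydrogens, bonded to C2 and C4. C2 is a stereocentre, drawn as a single enantiomer; it bears one hydrogen and a cyclobutyl group, and its two ring bonds run to C3 and C7. C11, C6, C10 and C5 each bear one hydrogen, while the ring-fusion carbons C3 and C4 bear none. The cyclobutyl group is a separate four-membered ring, joined to C2 by a single bond, and none of its bonds is among those that change.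

Breaking C7-C2 opens the fused four-membered ring, leaving C2 and C7 linked through C3 and C4. In the same step, C7-C4 rises to a double bond, C3-C2 rises to a double bond, and C3-C4 drops to a single bond. Within the six-membered ring, C4-C5, C3-C11 and C6-C10 each drop to a single bond, while C10-C5 and C6-C11 each rise to a double bond.

The product, `[CH2:7]=[c:4]1[cH:5][cH:10][cH:6][cH:11]/[c:3]1=[CH:2]\C1CCC1`, has two new exocyclic double bonds on the neighbouring ring carbons C3 and C4. C7 is now a terminal methylene carbon, and C2 is no longer a stereocentre: it keeps its hydrogen and its cyclobutyl group, which is drawn cis to C11 across the C3-C2 double bond.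

On geometries from B3LYP-D3(BJ)/def2-SVP throughout: electronic energies in the gas phase, with barriers from the reactant at its lowest located minimum. 43.6 kcal/mol at M06-2X/def2-TZVP, 44.9 kcal/mol at ωB97M-V/def2-TZVP: this step's barrier moves by +1.3 kcal/mol between the two. Eight of ten of the 208 steps of its class computed alike show a move between 0.0 kcal/mol and +0.9 kcal/mol, with a median of +0.3 kcal/mol: this step lies over the upper end of that span. The class's median move, +0.3 kcal/mol, is small: what counts on a next step of this class computed alike is the allowance: the barrier at M06-2X/def2-TZVP with the median added came within 0.6 kcal/mol of the barrier at ωB97M-V/def2-TZVP in eight of ten or more of these steps. This step's own sum, 43.9 kcal/mol, misses its barrier at ωB97M-V/def2-TZVP by 1.0 kcal/mol: more than the allowance.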